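Start with what you can read off the drawing: `F[C:8]([CH:9]=[CH2:6])=[CH2:7].c1cc(C[CH:5]=[O:4])co1>>F[C:8]1=[CH:9][CH2:6][C@H:5](Cc2ccoc2)[O:4][CH2:7]1`. The fluorine sits on C8, an inner carbon of the diene, and C6 and C7 are its two methylene ends. C5 is the aldehyde carbon, O4 is its oxygen, and one methylene group links C5 to a furan ring.

Which bonds must change? Two bonds form, C6-C5 and C7-O4, so a ring of six atoms closes. C5-O4, C6-C9 and C8-C7 each drop to a single bond, and C9-C8 rises to a double bond.

As drawn, from left to right, this step is a hetero-Diels-Alder reaction of a diene with a heterodienophile.

What would you expect from these structures? The forecaster reasoned that the aldehyde would be a poor partner, with a strong carbon-oxygen pi bond. It thought the fluorine on C8 would activate the diene only mildly. It reasoned that the withdrawal by fluorine would largely cancel its donation. The forecaster concluded that the barrier would be typical of a thermal reaction of an aldehyde. It reasoned that trading two pi bonds for two new single bonds would release energy, but that the strong carbonyl pi bond would keep the release below that of an all-carbon case. It thought the fluorine on the ring alkene would cost a little as well.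

So how high is the barrier? Unless something else is named, barriers are counted from the separated molecules and given in electronic energy, in the gas phase, at ωB97M-V/def2-TZVP//B3LYP-D3(BJ)/def2-SVP. The calculation gives a 28.1 kcal/mol barrier above the separated molecules, in electronic energy at ωB97M-V/def2-TZVP//B3LYP-D3(BJ)/def2-SVP in the gas phase. The blind forecast of 27.5 kcal/mol for the barrier in electronic energy above the separated molecules at ωB97M-V/def2-TZVP//B3LYP-D3(BJ)/def2-SVP in the gas phase was 0.6 kcal/mol too low, which counts as a hit.

Now walk through the kinds of energy. Zero-point energy is the vibrational energy that a molecule keeps even at absolute zero. With that term you reach a 30.0 kcal/mol barrier above the separated molecules, in electronic energy with zero-point energy at ωB97M-V/def2-TZVP//B3LYP-D3(BJ)/def2-SVP in the gas phase. Enthalpy comes next, with a 29.0 kcal/mol barrier above the separated molecules, in enthalpy at ωB97M-V/def2-TZVP//B3LYP-D3(BJ)/def2-SVP in the gas phase. What about free energy? The harmonic treatment brings a 43.9 kcal/mol barrier above the separated molecules, in free energy (harmonic, 1 atm) at ωB97M-V/def2-TZVP//B3LYP-D3(BJ)/def2-SVP in the gas phase. Handling the low modes after Grimme brings a 44.2 kcal/mol barrier above the separated molecules, in free energy (low modes after Grimme, 1 atm) at ωB97M-V/def2-TZVP//B3LYP-D3(BJ)/def2-SVP in the gas phase. Switch the standard state, and the harmonic treatment gives a 42.0 kcal/mol barrier above the separated molecules, in free energy (harmonic, 1 M) at ωB97M-V/def2-TZVP//B3LYP-D3(BJ)/def2-SVP in the gas phase. The treatment after Grimme, at that same standard state, gives a 42.3 kcal/mol barrier above the separated molecules, in free energy (low modes after Grimme, 1 M) at ωB97M-V/def2-TZVP//B3LYP-D3(BJ)/def2-SVP in the gas phase.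

From where do you count? You can also start from the complex, and then you find a 30.5 kcal/mol barrier above the complex of the two partners, in electronic energy at ωB97M-V/def2-TZVP//B3LYP-D3(BJ)/def2-SVP in the gas phase. In free energy, that start shows a 34.2 kcal/mol barrier above the complex of the two partners, in free energy (low modes after Grimme, 1 M) at ωB97M-V/def2-TZVP//B3LYP-D3(BJ)/def2-SVP in the gas phase. Counted from the complex of the two partners the barrier in electronic energy at B3LYP-D3(BJ)/def2-SVP in the gas phase is 4.6 kcal/mol higher than counted from the separated molecules. The depth of the complex is no sharp number here: in a double-zeta basis close partners borrow each other's basis functions, and that lowers both the complex and the transition state by a few kcal/mol against the separated molecules.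

Where does the step lead? You arrive at a -23.0 kcal/mol reaction energy between the minima at the two ends of the path, in electronic energy at ωB97M-V/def2-TZVP//B3LYP-D3(BJ)/def2-SVP in the gas phase. The geometry level shows a -20.6 kcal/mol reaction energy between the minima at the two ends of the path, in electronic energy at B3LYP-D3(BJ)/def2-SVP in the gas phase. The calculation also reports a -26.5 kcal/mol reaction energy between the separate, relaxed molecules of the two sides, in electronic energy at ωB97M-V/def2-TZVP//B3LYP-D3(BJ)/def2-SVP in the gas phase. The blind forecast of -15.0 kcal/mol for the reaction energy in electronic energy between the separate, relaxed molecules of the two sides at ωB97M-V/def2-TZVP//B3LYP-D3(BJ)/def2-SVP in the gas phase was 11.5 kcal/mol too high.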